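The groups around the reacting atoms can be read off the drawing: `C1C[C@@]2(CC([C@@H]([CH:9]C)C[C@H]2[C@](C)(O)[C@H]1OC(/C(C)=C\C)=O)=O)C.C([CH:4]=[CH2:2])#N>>[C@@H:9](C)([CH2:2][CH:4]C#N)[C@H]1C[C@@H]2[C@](CC[C@@H]([C@@]2(C)O)OC(=O)/C(C)=C\C)(CC1=O)C`. C9 bears a methyl group and one hydrogen, and it is joined to a ring carbon that stands next to the ring ketone. In the acrylonitrile, C2 is the methylene end and C4 carries the cyano group. The step is an addition of a carbon radical to an alkene that bears an acceptor group. One bond forms, C9-C2, and C2-C4 falls to a single bond. In the product the radical carbon is C4, right beside the cyano group.

The forecaster reasoned that the alkyl radical would be fairly nucleophilic and that the cyano group would lower the acceptor orbital of the alkene. It reasoned that a sigma bond would replace a pi bond and that the new radical would be delocalised. These points should give an early transition state with a long forming bond. The forecaster assumed that dispersion and dipolar contact would hold the two partners together. It reasoned that this contact would add to the climb, and that tightening the pair would cost some free energy as well.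

The calculation places the two bonds of interest at C9-C2 at 2.29 Å in the transition state and C2-C4 at 1.36 Å in the transition structure. For the new bond, the guess of 2.31 Å for C9-C2 proved 0.02 Å too long. The double bond of the acrylonitrile appears as C2-C4 at 1.33 Å at the path's start. Against that stand C2-C4 at 1.49 Å at the end of the path and C9-C2 at 1.55 Å at the path's end.

Now the energies: barriers start from the two partners' complex, as gas-phase free energy (1 atm, 298 K, low modes after Grimme). Both geometries and energies were computed with the neural network potential OrbMol v2. The climb comes out as a barrier of 6.1 kcal/mol. The blind guess of 8.5 kcal/mol for the barrier lay 2.4 kcal/mol too high. For the step as a whole, the computation yields a -22.0 kcal/mol reaction energy between the minima at either end. The barrier is counted from a single arrangement and conformer of the partners, and a lower one is not ruled out. The potential stands in for ωB97M-V/def2-TZVPD.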